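`C/[N:9]=[CH:1]/[C:7]([N+](=O)[O-])=[CH:2]\[O:3][C:8](C)=O>>C[N:9](/[CH:1]=[C:7](/[N+](=O)[O-])[CH:2]=[O:3])[C:8](C)=O`

`COC(OC)[C:7](/[CH:1]=[N:9]/C)=[CH:2]/[O:3][C:8](C)=O>>COC(OC)/[C:7](=[CH:1]/[N:9](C)[C:8](C)=O)[CH:2]=[O:3]`

One class holds both reactions shown: taken from left to right as drawn, either one is a 1,5-shift of an acyl group from oxygen to nitrogen.

The nitro member and the dimethoxymethyl member share one frame: a chain of three carbons, C1, C7 and C2, with a nitrogen N9 bearing a methyl group at the C1 end, an oxygen O3 at the C2 end, and an acetyl group whose carbonyl carbon is C8. The left-hand side of each reaction is an imine and an enol acetate in one molecule, with the acetyl group on O3. The right-hand side of each is an enamide with the acetyl group on N9 and an aldehyde group at C2. The bond N9-C8 is new on the right-hand side, and O3-C8 is lost. C1-C7 rises to a double bond, and so does C2-O3, while N9-C1 drops to a single bond, and so does C7-C2. The one group that differs stands on C7 on each side: a nitro group in the nitro member, a dimethoxymethyl group in the dimethoxymethyl member. C7 is itself an atom whose bonds to C1 and C2 change, and it lies two bonds from N9 and two bonds from O3.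

Only the medium changes; the reaction energies stay electronic and at B3LYP-D3(BJ)/def2-SVP; one definition serves both members: right-hand side less left-hand side, taken between the reactant and the product, each at its lowest located minimum; two reaction energies within 1.0 kcal/mol of each other are too close to call; otherwise the more negative one is named as the lower; the structures of reactants and products were optimised once, in the gas phase, and both media use them.

The reaction energies in the gas phase are -14.1 kcal/mol (the nitro member) and -9.5 kcal/mol (the dimethoxymethyl member); the difference comes to 4.6 kcal/mol, and the lower value belongs to the nitro member.

For the reaction energy in a conductor-like polarizable continuum model of acetonitrile the calculation returns -16.8 kcal/mol for the nitro member and -10.8 kcal/mol for the dimethoxymethyl member; the two differ by 6.0 kcal/mol, with the nitro member the lower.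

The dimethoxymethyl member's reaction energy less the nitro member's equals the energy of an exchange on paper, in which the dimethoxymethyl member's reaction runs forwards and the nitro member's backwards.

The step from the gas phase to the conductor-like model of acetonitrile changes the reaction energy of the nitro member by -2.7 kcal/mol and that of the dimethoxymethyl member by -1.3 kcal/mol; the difference reads +4.6 kcal/mol in the gas phase and +6.0 kcal/mol in the conductor-like model of acetonitrile and so changes by 1.4 kcal/mol.

From 147 reactions of this class 168 pairs were formed and counted: by size, reaction energies shift by 2.0 kcal/mol in the median and differences change by 1.1 kcal/mol; eight in ten differences change by no more than 2.2 kcal/mol; 107 pairs can be ranked in the gas phase, and in the conductor-like model of acetonitrile the ranking is unchanged in 82, reversed in 2 and lost, as too close, in 23; that count includes this pair.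

For one more pair from the class, carry the difference in the gas phase over unchanged; eight times out of ten the difference in the conductor-like model of acetonitrile lies within 2.2 kcal/mol of that; of the 107 ranked pairs the ranking survives in 82; one reaction energy alone shifts by 2.0 kcal/mol in the median, more than the 1.1 kcal/mol of a difference but short of double; whether the continuum model is right in itself, these counts do not say.

In this pair the difference changes by 1.4 kcal/mol, within the rule's 2.2 kcal/mol; the ranking is the same both times: the nitro member lies lower in the gas phase and in the conductor-like model of acetonitrile.

How often such an estimate holds was counted on some computed cases of the class; for further cases it may hold less often.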